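Which bonds have to break, and which have to change their order, when the step `O=C[C@H]1[C@H](c2ccccc2)[C@@H:5]2[CH:9]=[CH:2][C@H:8]1[C:7](=O)[O:3]2>>O=[C:7]=[O:3].O=C[C@H]1[C@H](c2ccccc2)[CH:5]=[CH:9][CH:2]=[CH:8]1` runs from left to right? The step drawn here, read from left to right, is a retro-Diels-Alder loss of carbon dioxide from the bicyclic adduct of a 2-pyrone and an alkene.

Two bonds have to break: C8-C7 and C5-O3. Four further bonds change their order. C8-C2 rises to a double bond, C9-C5 rises to a double bond, O3-C7 rises to a double bond, and C2-C9 drops to a single bond.

The reactant `O=C[C@H]1[C@H](c2ccccc2)[C@@H:5]2[CH:9]=[CH:2][C@H:8]1[C:7](=O)[O:3]2` is a bicycle with C5 and C8 as its bridgeheads. Three bridges of two atoms each join these carbons. The first is C9 and C2, the two ends of the one double bond in the ring system. The second is O3 and C7, the lactone bridge, with a carbonyl oxygen on C7. The third is a pair of saturated carbons: the one bonded to C5 bears the phenyl group, and the one bonded to C8 bears the formyl group. Any two of the bridges make up a six-membered ring with the bridgeheads. C5 bears one hydrogen, as do C8, C9 and C2. C5 and C8 are stereocentres as drawn, and so are the carbons bearing the phenyl and formyl groups. No bond of the phenyl or formyl group stands among those that change.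

Two molecules are formed. One is carbon dioxide, `O=[C:7]=[O:3]`, in which C7 bears its two oxygens through double bonds. The other is `O=C[C@@H]1[CH:8]=[CH:2][CH:9]=[CH:5][C@H]1c1ccccc1`, a cyclohexadiene: a six-membered ring of carbon alone, with the oxygen bridge gone. In it C5 and C8 are doubly bonded carbons with one hydrogen each, and the two stereocentres that remain are those bearing the phenyl and formyl groups.

Counted from the reactant at its lowest located minimum; in this class one molecule passes through the saddle point; all at B3LYP-D3(BJ)/def2-SVP, geometries and harmonic frequencies too, as an ideal gas at 298.15 K and 1 atm. Added here are the changes in zero-point energy and thermal enthalpy and the entropy term, which is minus the temperature times the change in entropy. 30.5 kcal/mol in electronic energy, 27.4 kcal/mol in free energy: a correction of -3.1 kcal/mol. The entropy term alone comes to -0.9 kcal/mol: a single molecule keeps its translation and nearly all its rotation on the way to the saddle point. Over 59 counted reactions of the class: a median of -3.1 kcal/mol, -3.6 kcal/mol to -2.7 kcal/mol for four in five; here it lies inside that range. What to try on a further reaction of the class: take off 3.1 kcal/mol, allow a margin of 0.5 kcal/mol; at least four cases in five stayed inside that. Here: 27.4 kcal/mol with the median correction, 27.4 kcal/mol by the calculation: 0.0 kcal/mol apart, inside the margin.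

How often such an estimate holds was counted on some computed cases of the class; for further cases it may hold less often.

B3LYP-D3(BJ)/def2-SVP puts this step's electronic barrier too low: on the same geometries ωB97M-V/def2-TZVP gives 37.6 kcal/mol.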